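`C[C:4](=[CH2:7])[O:3][CH2:5][C:2]#[C:1]C1CCCC1`

Look at the reactant as drawn, and start at the oxygen. O3 joins two carbons. On one side sits C4, which carries a methyl group and a double bond to the methylene end C7. On the other side sits the methylene C5, and C5 is joined to C2, one end of a carbon-carbon triple bond. The other end of that triple bond, C1, carries the cyclopentyl group. You can now read the whole reaction: `C[C:4](=[CH2:7])[O:3][CH2:5][C:2]#[C:1]C1CCCC1>>C[C:4]([CH2:7][C:1](C1CCCC1)=[C:2]=[CH2:5])=[O:3]`.

As drawn, from left to right, this step is a propargyl Claisen-type [3,3]-sigmatropic rearrangement to an allene.

What does the right-hand side look like? C4 keeps its methyl group and now has a double bond to O3 and a single bond to C7. C7 is a methylene between C4 and C1. C1 keeps its cyclopentyl group and has a double bond to C2, and C2 has a double bond to the methylene C5.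

Which bonds change? Compare the two sides, bond by bond. C7-C1 is the new bond, and O3-C5 breaks. C4-O3 rises to a double bond, and C7-C4 drops to a single bond. C5-C2 rises to a double bond, and C2-C1 drops to a double bond. Now trace the chain for yourself: C7, C4, O3, C5, C2, C1, and back to C7. At the transition state the reacting atoms form a ring of six atoms.

Now for the path, and two conventions to carry along. Here the level is B3LYP-D3(BJ)/def2-SVP in the gas phase, energies are told in electronic energy and a barrier is measured from the minimum at the reactant end of the path, save where something else is named. Bond orders are Wiberg bond orders in the IAO basis and charges are IAO charges.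

Keep your eye on C7-C1 and O3-C5. 25% into the stretch of the path in which the bonds change, the electronic energy at B3LYP-D3(BJ)/def2-SVP in the gas phase stands at 21.3 kcal/mol above the minimum at the reactant end of the path; C7-C1 is 2.33 Å long (bond order 0.16), O3-C5 is 1.60 Å long (0.76).

Where does the transition state lie? The transition state is reached at 41% of the stretch of the path in which the bonds change. Judged by how far the bond changes have come, the transition state is early.

How high is that barrier? The calculation gives a barrier that comes to 25.1 kcal/mol in electronic energy above the minimum at the reactant end of the path at B3LYP-D3(BJ)/def2-SVP in the gas phase. Beside it stands a barrier that comes to 29.2 kcal/mol in electronic energy above the minimum at the reactant end of the path at ωB97M-V/def2-TZVP//B3LYP-D3(BJ)/def2-SVP in the gas phase. Along the path the bonds change in one stage.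

Return to C7-C1 and O3-C5. 76% into the stretch of the path in which the bonds change, the electronic energy at B3LYP-D3(BJ)/def2-SVP in the gas phase stands at 7.4 kcal/mol above the minimum at the reactant end of the path; C7-C1 is 1.77 Å long (bond order 0.80), O3-C5 is 2.15 Å long (0.13).

The path goes on beyond the point at 76% of that stretch: the energy there is still 31.2 kcal/mol above the minimum at the product end of the path. Between the two ends, the calculation finds a reaction energy that comes to -23.8 kcal/mol in electronic energy between the minima at the two ends of the path at B3LYP-D3(BJ)/def2-SVP in the gas phase.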